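The starting molecule `C/[CH:4]=[C:7](/N)[NH:6][C:2](=O)O` is a carbamic acid whose nitrogen N6 is bonded to one carbon of an alkene. That alkene carbon, C7, also bears an amino group, and the other alkene carbon, C4, bears a methyl group and a hydrogen.

In the product `[H]/[N:6]=[C:7](\N)[C@@H:4](C)[C:2](=O)O` the carboxyl carbon C2 sits on C4, and N6 is an imine nitrogen with one hydrogen. The bond C2-C4 forms and the bond N6-C2 breaks. The carboxyl group thus passes from nitrogen to carbon across C7, and the four atoms C2, N6, C7 and C4 make up the ring of the transition state.

Reactant end of the path, transition state, product end: in that order, the Wiberg orders (IAO basis, at B3LYP-D3(BJ)/def2-SVP) of the bonds that change: C2-C4 0.01, 0.43, 0.92; N6-C2 1.08, 0.73, 0.00; N6-C7 1.05, 1.41, 1.71; C7-C4 1.67, 1.10, 0.97.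

C2-C4 and N6-C2 share the carboxyl carbon C2, which keeps its carbonyl oxygen and its hydroxyl group on both sides of the drawing. The synchronicity at the transition state is 0.84: it is counted only over the bonds that form or break (C2-C4 and N6-C2), not over those that only change their order, and 1 would mean that all of them have gone through the same share of their change in bond order.

The motion across the saddle point involves the same two bonds at C2. In the vibrational analysis, the transition state has a single imaginary frequency of 497i cm-1; of the stretching of the two forming and breaking bonds in that mode C2-C4 makes up the largest share, 80%.

In e, and in the order reactant end of the path, transition state, product end, the labelled atoms bear these IAO charges, at B3LYP-D3(BJ)/def2-SVP: C2 0.58, 0.55, 0.52; N6 -0.36, -0.36, -0.51; C7 0.20, 0.33, 0.29; C4 -0.26, -0.35, -0.18.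

C7 is the carbon in the middle of the drawing, bonded to N6, to C4 and to the nitrogen of the amino group. According to the calculation, among the labelled atoms C7 has become more positive by 0.13 e on the way to the transition state, more than any other.

C7 is an end of neither C2-C4 nor N6-C2. It sits next to both, joined to C4 on one side and to N6 on the other, opposite C2 in the ring of four atoms.

For the passage of the carboxyl group from N6 to C4 the calculation gives a barrier in electronic energy above the minimum at the reactant end of the path at ωB97M-V/def2-TZVP//B3LYP-D3(BJ)/def2-SVP in the gas phase that comes to 56.0 kcal/mol.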